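The drawing fixes what sits at the reacting atoms: `CC(C)CC[C@@:2]1(F)[N:9]=[N:7]1>>CC(C)CC[C:2]F.[N:9]#[N:7]`. The step drawn here, read from left to right, is a loss of dinitrogen from a diazirine to a carbene. The reactant `CC(C)CC[C:2]1(F)[N:9]=[N:7]1` holds a three-membered ring of C2, N9 and N7. C2 bears, besides these two nitrogens, a fluorine atom and a chain of two methylene groups that ends in an isopropyl group. N9 and N7 carry no substituent and are joined to each other by a double bond. Both bonds from the carbon to nitrogen, C2-N9 and C2-N7, break in this step. N9-N7 is drawn double in the reactant and triple in `N#N`, the dinitrogen that leaves. The other product, `CC(C)CC[C:2]F`, has C2 bound to two neighbours, the fluorine atom and the methylene group of the chain. Barriers are heights above the reactant at its lowest located minimum; the geometries are those optimised in the gas phase, and a solvent model enters by single-point energies on them; barriers are told in electronic energy, at B3LYP-D3(BJ)/def2-SVP. This step's barrier stands at 36.6 kcal/mol in a conductor-like polarizable continuum model of acetonitrile and at 37.5 kcal/mol in the SMD (solvation model based on density) continuum model of acetonitrile, a shift of +0.9 kcal/mol with the change of model. In the class as counted, 105 steps, the median of the shifts is +0.6 kcal/mol, and +0.1 kcal/mol to +1.0 kcal/mol is the span of eight in ten; this step, itself counted, lies within that span. For a further step that belongs to this class, to get the barrier in the SMD model of acetonitrile, add 0.6 kcal/mol to the one in the conductor-like model of acetonitrile; the margin on that is 0.5 kcal/mol, the span's greatest distance from the median; the margin speaks of the shift alone and leaves open whether either model is right; more than half of the median shift is margin here (0.5 kcal/mol of 0.6 kcal/mol): the direction carries to a further step, the size much less so. With this step's own numbers the rule reads 36.6 kcal/mol plus 0.6 kcal/mol, or 37.2 kcal/mol; the barrier computed in the SMD model of acetonitrile is 37.5 kcal/mol; the gap, 0.3 kcal/mol, lies inside the margin; with nothing added the gap would be 0.9 kcal/mol.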